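`COCc1ccc(/[C:9](=[N:8]\C)[N:6]=[N+:7]=[N-:5])cc1`

One new bond has to be made here, N8-N5, and no bond has to be broken outright. In the same step C9-N6 gains double-bond character, N8-C9 drops to a single bond, and N7-N5 drops in bond order. With the atoms labelled, the whole change reads `COCc1ccc(/[C:9](=[N:8]\C)[N:6]=[N+:7]=[N-:5])cc1>>COCc1ccc(-[c:9]2[n:8](C)[n:5][n:7][n:6]2)cc1`.

The starting material is `C/[N:8]=[C:9](/[N:6]=[N+:7]=[N-:5])c1ccc(COC)cc1`, and one molecule goes in and one comes out. Its central carbon, C9, has three neighbours: a benzene ring, the imine nitrogen N8 and the azide nitrogen N6. N8 carries a methyl group, and that methyl group is the only substituent on N8 besides C9. The azide is a straight run of three nitrogens as drawn, N6, then N7, then N5, with the formal plus charge on N7 and the formal minus charge on N5. Read along the molecule, the atoms N8, C9, N6, N7 and N5 form an open chain, so the new bond joins the two ends of that chain. On the benzene ring, a methoxymethyl group stands para to C9, a methylene carrying a methoxy group. It stands well away from the atoms that react, and it is drawn unchanged on both sides.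

The product is `COCc1ccc(-[c:9]2[n:6][n:7][n:5][n:8]2C)cc1`, a tetrazole. Its ring has five atoms, four of them nitrogen and one carbon, and the drawing carries no formal charges. Going round, the ring runs C9, N8, N5, N7, N6 and back to C9. The methyl group stays on N8, which now has three neighbours: C9, N5 and the methyl carbon. The benzene ring stays on C9, next to the methylated nitrogen, and the methoxymethyl group keeps its para position on that benzene ring.

This reaction's class has a card, which rests on 32 reactions of our own computing; each is, as drawn, an azide-tetrazole ring closure, and has a path that joins its two ends; all of them start from an N-methylbenzimidoyl azide with a group in the para position. A barrier counts from the minimum at the reactant end of the path; all energies are electronic, at ωB97M-V/def2-TZVP//B3LYP-D3(BJ)/def2-SVP in the gas phase. From 13.7 kcal/mol to 13.9 kcal/mol run the middle eight tenths of the card's barriers; the median of all is 13.8 kcal/mol. How far such an estimate carries, the members show: left out in turn and given the median of the others, they are missed by 0.1 kcal/mol on the mean; for 100% of them the estimate lies within two kcal/mol. For this reaction the estimate, the median of the other members, is 13.8 kcal/mol. Computed for this reaction itself, the barrier is 13.7 kcal/mol. That lies at the lower edge of the span of the card's middle eight tenths. The estimate missed by 0.1 kcal/mol, too high; that is about as large as the card's mean error of 0.1 kcal/mol. At the saddle point, N8-N5: between 2.19 Å and 2.20 Å in eight of ten of the card's reactions, 2.20 Å by the card's estimate, 2.20 Å in the calculation. The saddle point is early, judged by how far the bond changes have come.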